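Three bonds are at stake in `Fc1cc(F)cc([C:6]#[CH:2])c1.C1CO[BH:7]O1>>Fc1cc(F)cc(/[CH:6]=[CH:2]/[B:7]2OCCO2)c1`: C2-B7 forms, C6-H7 forms and B7-H7 breaks. Look at where the atoms land. Boron B7 goes to C2, the terminal carbon of the triple bond, and H7 goes to C6, the carbon that carries the ring with its two fluorine atoms. The ring holding the two oxygen atoms comes through the step as drawn. The step drawn here, read from left to right, is a hydroboration of an alkyne by a free monomeric borane, boron and hydrogen adding to one side over four centres.

We want a height for the saddle point between these two ends. What kind of energy do we quote it in? From which zero do we count it? How far does each choice move the number?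

Let us fix a convention on the board: unless something else is named, an energy here is an electronic energy at ωB97M-V/def2-TZVP on geometries from B3LYP-D3(BJ)/def2-SVP in the gas phase and a barrier is counted from the separated molecules. On that convention the calculation gives a barrier of 35.5 kcal/mol above the separated molecules, in electronic energy at ωB97M-V/def2-TZVP//B3LYP-D3(BJ)/def2-SVP in the gas phase.

Now we walk through the kinds of energy, one term at a time. Zero-point energy is the vibrational energy that a molecule keeps even in its lowest vibrational state. Once we include it, we have a barrier of 35.3 kcal/mol above the separated molecules, in electronic energy with zero-point energy at ωB97M-V/def2-TZVP//B3LYP-D3(BJ)/def2-SVP in the gas phase. Next in line comes a barrier of 34.9 kcal/mol above the separated molecules, in enthalpy at ωB97M-V/def2-TZVP//B3LYP-D3(BJ)/def2-SVP in the gas phase. What about the step to free energy? We write down a barrier of 46.9 kcal/mol above the separated molecules, in free energy (harmonic, 1 atm) at ωB97M-V/def2-TZVP//B3LYP-D3(BJ)/def2-SVP in the gas phase. How much rests on the treatment of the low modes? Handling them the other way, we arrive at a barrier of 47.8 kcal/mol above the separated molecules, in free energy (low modes after Grimme, 1 atm) at ωB97M-V/def2-TZVP//B3LYP-D3(BJ)/def2-SVP in the gas phase. The standard state is the last item we go through. With that changed, the count stands at a barrier of 45.9 kcal/mol above the separated molecules, in free energy (low modes after Grimme, 1 M) at ωB97M-V/def2-TZVP//B3LYP-D3(BJ)/def2-SVP in the gas phase. On the harmonic side, the same switch brings a barrier of 45.0 kcal/mol above the separated molecules, in free energy (harmonic, 1 M) at ωB97M-V/def2-TZVP//B3LYP-D3(BJ)/def2-SVP in the gas phase.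

Every figure up to here starts from the separated molecules. But the two partners also meet in a complex, the minimum at the reactant end of the path, and that minimum is a starting point of its own. How high is the saddle point from there? That zero gives us a barrier of 40.8 kcal/mol above the complex of the two partners, in electronic energy at ωB97M-V/def2-TZVP//B3LYP-D3(BJ)/def2-SVP in the gas phase. And in the free-energy count we closed on, the same zero yields a barrier of 41.0 kcal/mol above the complex of the two partners, in free energy (low modes after Grimme, 1 M) at ωB97M-V/def2-TZVP//B3LYP-D3(BJ)/def2-SVP in the gas phase.

Where does the step lead? It ends with a reaction energy that comes to -45.6 kcal/mol between the minima at the two ends of the path, in electronic energy at ωB97M-V/def2-TZVP//B3LYP-D3(BJ)/def2-SVP in the gas phase. We also have a reaction energy that comes to -47.2 kcal/mol between the minima at the two ends of the path, in electronic energy at B3LYP-D3(BJ)/def2-SVP in the gas phase.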